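`O=c1o[cH:9][cH:5][cH:3][c:7]1C(F)(F)F.CO[C:6]#[CH:2]>>CO[C:6]1=[CH:2][C@H:9]2OC(=O)[C@:7]1(C(F)(F)F)[CH:3]=[CH:5]2`

`CO[c:7]1c(=O)o[cH:9][cH:5][cH:3]1.CO[C:6]#[CH:2]>>CO[C@:7]12C(=O)O[C@H:9]([CH:5]=[CH:3]1)[CH:2]=[C:6]2OC`

The two reactions shown share their class: either one, taken from left to right as drawn, is a Diels-Alder reaction of a 2-pyrone with an alkyne.

Same in both reactions: the alkyne, with a methoxy group on C6 and a hydrogen on C2, and the pyrone ring, which runs C7, C3, C5, C9, ring oxygen, carbonyl carbon and back to C7. On the left-hand side of the trifluoromethyl member and of the methoxy member stand two separate molecules, the substituted pyrone and the alkyne. On the right-hand side of each stands one molecule, a bridged bicycle with C7 and C9 as its bridgeheads. Three bridges join those two atoms: C3-C5, C6-C2, and the ester link of carbonyl carbon and ring oxygen.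

Two bonds are new on the right-hand side: C7-C6 forms and C9-C2 forms. Nothing that joins two atoms on the left-hand side is gone completely on the right-hand side; the changes there are in bond order. C6-C2, a triple bond in the alkyne, is a double bond in the product. C7-C3 and C5-C9 each drop to a single bond, and C3-C5 rises to a double bond.

The one group that changes is the group on C7: a trifluoromethyl group in the trifluoromethyl member, and in the methoxy member a methoxy group, bound through its oxygen. On the left-hand side it sits on the ring carbon C7. On the right-hand side it sits on the bridgehead C7. On both sides, then, it stands directly on an atom whose bonds change, at one end of C7-C6, and across the ring from C9.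

Lower means further towards the negative; at 1.0 kcal/mol or less apart, two reaction energies are too close to call; structures are not part of the comparison: reactants and products are those optimised at B3LYP-D3(BJ)/def2-SVP for both levels; both reaction energies are defined alike: the difference between the separate, relaxed molecules of the two sides, with the left-hand side subtracted; what is compared throughout is the electronic reaction energy in the gas phase.

The trifluoromethyl member has a reaction energy of -37.5 kcal/mol at B3LYP/def2-SVP, the methoxy member one of -34.5 kcal/mol, so that the trifluoromethyl member lies 3.0 kcal/mol lower.

For the reaction energy at B3LYP-D3(BJ)/def2-SVP the calculation returns -46.2 kcal/mol for the trifluoromethyl member and -43.2 kcal/mol for the methoxy member; the two differ by 3.0 kcal/mol, with the trifluoromethyl member the lower.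

The difference, the methoxy member's reaction energy less the trifluoromethyl member's, is what a formal exchange would cost or give: the methoxy member's reaction forwards together with the trifluoromethyl member's backwards.

Putting B3LYP-D3(BJ)/def2-SVP in place of B3LYP/def2-SVP shifts the trifluoromethyl member's reaction energy by -8.7 kcal/mol and the methoxy member's by -8.7 kcal/mol; the difference is +3.0 kcal/mol both times: unchanged to the tenth.

In this class, where 550 pairs of 320 reactions are counted, one reaction energy shifts by 8.9 kcal/mol and a pair's difference by 1.2 kcal/mol (median sizes); in eight pairs out of ten the difference changes by 2.3 kcal/mol at most; ranking is possible at B3LYP/def2-SVP for 433 pairs: at B3LYP-D3(BJ)/def2-SVP the ranking comes out the same in 377, opposite in 4, too close to call in 52; this pair is one of the pairs counted for the class.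

For one more pair from the class, no correction is applied: the difference at B3LYP/def2-SVP is taken over at B3LYP-D3(BJ)/def2-SVP, and eight times out of ten that misses by 2.3 kcal/mol or less; the lower member stays the lower in 377 of 433 pairs that can be ranked; single reaction energies are shifted at least twice as much, 8.9 kcal/mol against 1.2 kcal/mol in the median; agreement between the two settings is counted; the accuracy of either level is a separate matter.

The rule holds exactly here: the difference is the same to the tenth at both settings; at B3LYP/def2-SVP as at B3LYP-D3(BJ)/def2-SVP, the lower reaction energy belongs to the trifluoromethyl member.

How often such an estimate holds was counted on some computed cases of the class; for further cases it may hold less often.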